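`N#C[C@@H:3]1[C:6](=O)[CH:4]=[C:7]1c1ccc([N+](=O)[O-])cc1`

Take a look at the reactant, class. It holds a four-membered ring with a carbonyl group in it. What sits on the ring atoms? C3 carries the cyano group and one hydrogen, and it is bonded to the carbonyl carbon C6. C7 carries the nitro-substituted phenyl ring and is joined by the ring double bond to C4, which has one hydrogen. Now read the step as drawn: `N#C[C@@H:3]1[C:6](=O)[CH:4]=[C:7]1c1ccc([N+](=O)[O-])cc1>>N#C/[CH:3]=[C:7](/c1ccc([N+](=O)[O-])cc1)[CH:4]=[C:6]=O`. Which bonds must change? C6-C3 breaks. C6-C4 rises to a double bond, C7-C3 rises to a double bond, and C4-C7 drops to a single bond.

The step drawn here, read from left to right, is an electrocyclic ring opening of a cyclobutenone to a vinylketene.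

So how high is the barrier? And what do you mean by "the barrier": which kind of energy, and counted from where? Start with the bare number, and fix the convention: the level here is ωB97M-V/def2-TZVP//B3LYP-D3(BJ)/def2-SVP in the gas phase and the kind of energy electronic energy, save where another is named; a barrier is measured from the reactant at its lowest located minimum. On that footing, the ring opening has a barrier in electronic energy above the reactant at its lowest located minimum at ωB97M-V/def2-TZVP//B3LYP-D3(BJ)/def2-SVP in the gas phase that comes to 24.2 kcal/mol.

What happens once you go beyond the bare electronic energy? Zero-point energy comes in next, and the step shows a barrier in electronic energy with zero-point energy above the reactant at its lowest located minimum at ωB97M-V/def2-TZVP//B3LYP-D3(BJ)/def2-SVP in the gas phase that comes to 22.7 kcal/mol. Enthalpy is your next stop, where the calculation has a barrier in enthalpy above the reactant at its lowest located minimum at ωB97M-V/def2-TZVP//B3LYP-D3(BJ)/def2-SVP in the gas phase that comes to 22.7 kcal/mol.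

Next comes the quantity that enters the rate constant of a step.

For this opening, the harmonic treatment gives a barrier in free energy (harmonic, 1 atm) above the reactant at its lowest located minimum at ωB97M-V/def2-TZVP//B3LYP-D3(BJ)/def2-SVP in the gas phase that comes to 22.8 kcal/mol. Now treat the low modes differently, and you meet a barrier in free energy (low modes after Grimme, 1 atm) above the reactant at its lowest located minimum at ωB97M-V/def2-TZVP//B3LYP-D3(BJ)/def2-SVP in the gas phase that comes to 22.7 kcal/mol. What about the standard state? With the harmonic treatment, the calculation arrives at a barrier in free energy (harmonic, 1 M) above the reactant at its lowest located minimum at ωB97M-V/def2-TZVP//B3LYP-D3(BJ)/def2-SVP in the gas phase that comes to 22.8 kcal/mol. With the low modes handled as before, the step has a barrier in free energy (low modes after Grimme, 1 M) above the reactant at its lowest located minimum at ωB97M-V/def2-TZVP//B3LYP-D3(BJ)/def2-SVP in the gas phase that comes to 22.7 kcal/mol.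

And how do these kinds compare with the functional used for the geometries? The barrier, counted from the reactant at its lowest located minimum, falls by 1.4 kcal/mol when free energy (harmonic, 1 atm) takes the place of electronic energy at B3LYP-D3(BJ)/def2-SVP in the gas phase.

From where do you start the count? This step has one reactant molecule, so you can take the minimum at the reactant end of the path as a zero of its own. Counted from there, the opening has a barrier in electronic energy above the minimum at the reactant end of the path at ωB97M-V/def2-TZVP//B3LYP-D3(BJ)/def2-SVP in the gas phase that comes to 24.2 kcal/mol.

Where does the step lead?

The step has a -6.4 kcal/mol reaction energy in electronic energy between the minima at the two ends of the path at B3LYP-D3(BJ)/def2-SVP in the gas phase.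

The step also has a -4.1 kcal/mol reaction energy in electronic energy between the minima at the two ends of the path at ωB97M-V/def2-TZVP//B3LYP-D3(BJ)/def2-SVP in the gas phase.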